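`O=C[C:9]#[N+:7][S-:5].C[C:3]1=[CH:6]CCCC1=O`

I need two new bonds, C9-C6 and S5-C3, and the reaction as drawn is `O=C[C:9]#[N+:7][S-:5].C[C:3]1=[CH:6]CCCC1=O>>C[C@@:3]12C(=O)CCC[C@@H:6]1[C:9](C=O)=[N:7][S:5]2`. I read the left side first. C9 carries the formyl group and is joined to N7 by a triple bond. N7 bears the formal plus charge, and S5, bonded to N7, bears the formal minus charge. In the ketone partner, C3 and C6 are the two carbons of the ring double bond. C3 holds the methyl group and sits beside the carbonyl carbon. C6 holds a hydrogen.

Now the right side. C9 is bonded to C6, and S5 is bonded to C3, so a new ring closes through C9, N7, S5, C3 and C6. C3 ends up joined to four non-hydrogen atoms. C6-C3 drops to a single bond. C9-N7 is drawn double on this side. The formal charges on N7 and S5 are gone. The formyl group and the ketone carbonyl appear unchanged on both sides. I commit to this bookkeeping.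

The step drawn here, read from left to right, is a 1,3-dipolar cycloaddition of a nitrile sulfide to an alkene.

I turn to the calculation, and I fix the terms for what I read from it. Energies are given in electronic energy at B3LYP-D3(BJ)/def2-SVP in the gas phase, unless something else is named, and a barrier is counted from the complex of the two partners. The bond orders are of Wiberg's kind, in the IAO basis and the charges are IAO charges.

My eyes go to C9-C6 and S5-C3, the two bonds I named at the start. At 2% of the stretch of the path in which the bonds change the electronic energy at B3LYP-D3(BJ)/def2-SVP in the gas phase is 5.0 kcal/mol above the complex of the two partners, with C9-C6 at 2.51 Å (bond order 0.07), S5-C3 at 3.19 Å (0.04).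

The saddle point is my next target. Where does the transition state lie on this path? The transition state lies at 22% of the stretch of the path in which the bonds change. Judged by how far the bond changes have come, the transition state is early.

How high does it stand? The climb comes out in the calculation as a barrier in electronic energy above the complex of the two partners at B3LYP-D3(BJ)/def2-SVP in the gas phase that comes to 7.9 kcal/mol. Beside it stands a barrier in electronic energy above the complex of the two partners at ωB97M-V/def2-TZVP//B3LYP-D3(BJ)/def2-SVP in the gas phase that comes to 10.9 kcal/mol.

I still have to sort out the two new bonds. Do C9-C6 and S5-C3 change together, or one after the other? Along the path S5-C3 lags behind C9-C6. The path has a single stage.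

How far apart do their midpoints lie? C9-C6 reaches half of its change at 32% of the stretch of the path in which the bonds change, and S5-C3 reaches half of its change at 54% of that stretch.

I return to C9-C6 and S5-C3 once again, now at the far side of the stretch. At 99% of the stretch of the path in which the bonds change the electronic energy at B3LYP-D3(BJ)/def2-SVP in the gas phase is 30.8 kcal/mol below the complex of the two partners, with C9-C6 at 1.52 Å (bond order 0.96), S5-C3 at 2.10 Å (0.81). The point at 99% of that stretch is not the path's end: its energy stands 6.4 kcal/mol above the minimum at the product end of the path. The calculation gives a reaction energy in electronic energy between the minima at the two ends of the path at B3LYP-D3(BJ)/def2-SVP in the gas phase that comes to -37.2 kcal/mol. With the geometries unchanged, a better level, ωB97M-V/def2-TZVP, gives this step a reaction energy of -49.8 kcal/mol.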